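`O=[C:9]1[O:6][C:8](=O)C[CH2:3]1`

The ring of atoms in which the bonds change has four members at the saddle point, C3, C8, O6 and C9, and the reaction is `O=[C:9]1[O:6][C:8](=O)C[CH2:3]1>>O=[C:8]1C[CH2:3]1.O=[C:9]=[O:6]`.

Sorted by what happens to the bonds, this step stands with steps that start from one molecule, from two public data sets, recomputed at one level, in which likewise a carbon-carbon bond forms, a carbon-carbon bond breaks, a carbon-oxygen bond breaks and a carbon-oxygen single bond becomes a double bond. The class takes in which changing bonds share an atom and leaves out all else in a structure; in size the members go up to 10 non-hydrogen atoms.

What is the starting molecule? It is succinic anhydride, a five-membered ring of four carbons and one oxygen. O6 is the ring oxygen, and it joins the two carbonyl carbons, C8 and C9. Each of these carbons bears a further oxygen by a double bond. C3 is a methylene carbon bonded to C9, and a second methylene, unlabelled, links C3 to C8.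

What sits at the atoms that take part? C3 bears two hydrogens, while C8 and C9 bear none. C3 and C8 share the unlabelled methylene as a neighbour.

Which bonds change? Two bonds of the five-membered ring break, C3-C9 and C8-O6. The new bond C3-C8 forms between the methylene carbon and the carbonyl carbon. C9-O6 rises to a double bond.

What is formed? Two molecules. C3-C8 closes a three-membered ring of C3, C8 and the unlabelled methylene, and this ring is cyclopropanone, with C8 as its carbonyl carbon. The second molecule is carbon dioxide, in which C9 bears double bonds to two oxygens, one of them O6.

The two barriers are taken from the minimum at the reactant end of the path; one level serves throughout, B3LYP-D3(BJ)/def2-SVP, for geometries and harmonic frequencies too; free energies are for an ideal gas at 1 atm, 298.15 K; in this class one molecule passes through the saddle point. The Gibbs free energy of activation is the electronic barrier plus the changes in zero-point energy and thermal enthalpy, plus the entropy term, which is minus the temperature times the change in entropy. This step's barrier: 79.7 kcal/mol in electronic energy, 75.2 kcal/mol in free energy; the correction is -4.5 kcal/mol. A lone molecule gives up neither its translation nor much of its rotation on the way up, so the entropy term stays small: -1.3 kcal/mol. The class is counted over 101 steps: their median correction is -2.6 kcal/mol, and four in five of them fall between -4.7 kcal/mol and -1.3 kcal/mol; the step told here lies inside that range. The rule to carry over: electronic barrier less 2.6 kcal/mol gives the barrier in free energy, within 2.1 kcal/mol for at least four in five counted steps. Checked on this step itself: 77.1 kcal/mol from the rule, 75.2 kcal/mol from the calculation, a distance of 1.9 kcal/mol, inside the margin.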